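`C/[C:8](c1ccccc1Cl)=[S+:4]\[O-:2].N#C[C:3]#[C:1]C#N`

For C8-C3 and O2-C1, the two bonds to make, start from the reaction as drawn: `C/[C:8](c1ccccc1Cl)=[S+:4]\[O-:2].N#C[C:3]#[C:1]C#N>>C[C@:8]1(c2ccccc2Cl)[S:4][O:2][C:1](C#N)=[C:3]1C#N`. As drawn, from left to right, this step is a 1,3-dipolar cycloaddition of a sulfine (a thiocarbonyl oxide) to an alkyne. This sulfine has two forms, and this step starts from the one with the larger group on carbon across from the oxygen; its barrier and reaction energy count from that form alone. No bond breaks outright in this drawing.

The sulfine is built around C8, which carries a methyl group and a phenyl ring with chlorine ortho to C8, and which is double-bonded to S4. S4 bears the formal positive charge and is singly bonded to O2, which bears the formal negative charge. The partner is the alkyne C3-C1, with a cyano group on each of its two carbons and no hydrogen on either. The alkyne reads the same from either end, so the labels C3 and C1 mark which carbon meets which end of the sulfine.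

The new bonds use the two outer atoms of the chain C8, S4, O2: C8 bonds to C3, and O2 bonds to C1. S4 stands in the middle of that chain and forms no new bond. C8-S4 drops to a single bond. C3-C1, a triple bond in the alkyne, is a double bond in the product. At the saddle point the reacting atoms form a ring of five atoms. The product is drawn with no formal charge on S4 or O2. C8 there carries four different groups, the methyl group, the aryl ring, S4 and C3, and the drawing gives that carbon one configuration.

All barriers rest on electronic energies from B3LYP-D3(BJ)/def2-SVP; a barrier is counted from the separated molecules; the geometries are those optimised in the gas phase, and a solvent model enters by single-point energies on them. This step's barrier stands at 7.0 kcal/mol in the gas phase and at 6.7 kcal/mol in a conductor-like polarizable continuum model of toluene; the shift with the change of medium is -0.3 kcal/mol. Looking at all 695 counted steps of this class, the median shift of the barrier is +1.7 kcal/mol; eight of ten lie between +0.9 kcal/mol and +2.3 kcal/mol; this step, itself counted, lies below that span. As for a further step of this class, the estimate of the barrier in the conductor-like model of toluene is the value in the gas phase plus 1.7 kcal/mol, the margin being 0.8 kcal/mol, the farthest that the span runs from its median; the margin speaks of the shift alone and leaves open whether the continuum model is right. For the step at hand, 7.0 kcal/mol plus 1.7 kcal/mol gives 8.7 kcal/mol, and the calculation in the conductor-like model of toluene has 6.7 kcal/mol, so that 2.0 kcal/mol lies between the two, outside the margin; with nothing added the gap would be 0.3 kcal/mol: on this step the rule does worse than leaving the barrier as it is. The def2-SVP basis is too small for the bonds of oxidised sulfur. On the same geometries the more reliable ωB97M-V/def2-TZVP gives this step a gas-phase barrier of 15.3 kcal/mol.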